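Two bonds are at stake in `CO[C:7]([C@@H:8](C)[CH2:6][CH:3]=[CH2:1])=[CH2:9]>>CO/[C:7](=[CH:8]/C)[CH2:9][CH2:1][CH:3]=[CH2:6]`: C1-C9 has to form and C6-C8 has to break. Read the reactant along its chain. C9 is a methylene end, double-bonded to C7; C7 carries the methoxy group and is joined to C8; C8 carries a methyl group and is joined to C6; C6 is joined to C3, and C3 is double-bonded to the methylene end C1. The two atoms that have to meet, C1 and C9, are the ends of this chain of six carbons, and the bond that has to break lies in its middle. The double bonds shift with them: C1-C3 drops to a single bond and C3-C6 rises to a double bond, while C7-C9 drops to a single bond and C8-C7 rises to a double bond. C8, a stereocentre in the reactant, carries its methyl group on a double bond in the product, with the methoxy group on C7 at the other end of that bond. The step drawn here, read from left to right, is a Cope rearrangement.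

The saddle point of this step and the minima on both sides were optimised at B3LYP-D3(BJ)/def2-SVP, and at the saddle point the reacting atoms form a ring of six atoms, in a chair. Every other level named below is a single point on those geometries. Two questions are open. What barrier does each level give for this saddle point? And how far does each of those barriers lie from the one at the level of the geometries?

Unless something else is named, an energy here is an electronic energy at B3LYP-D3(BJ)/def2-SVP in the gas phase and a barrier is counted from the reactant at its lowest located minimum. The step has a barrier of 36.0 kcal/mol above the reactant at its lowest located minimum, in electronic energy at B3LYP-D3(BJ)/def2-SVP in the gas phase. The first single point brings a barrier of 38.1 kcal/mol above the reactant at its lowest located minimum, in electronic energy at B3LYP/6-31G(d)//B3LYP-D3(BJ)/def2-SVP in the gas phase. The second brings a barrier of 39.9 kcal/mol above the reactant at its lowest located minimum, in electronic energy at M06-2X/def2-TZVP//B3LYP-D3(BJ)/def2-SVP in the gas phase. The third brings a barrier of 42.1 kcal/mol above the reactant at its lowest located minimum, in electronic energy at ωB97M-V/def2-TZVP//B3LYP-D3(BJ)/def2-SVP in the gas phase.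

How do the two ends of the step stand to each other? The calculation finds a reaction energy of 0.7 kcal/mol between the reactant and the product, each at its lowest located minimum, in electronic energy at B3LYP-D3(BJ)/def2-SVP in the gas phase. The first single point brings a reaction energy of -0.5 kcal/mol between the reactant and the product, each at its lowest located minimum, in electronic energy at B3LYP/6-31G(d)//B3LYP-D3(BJ)/def2-SVP in the gas phase. The second brings a reaction energy of 1.4 kcal/mol between the reactant and the product, each at its lowest located minimum, in electronic energy at M06-2X/def2-TZVP//B3LYP-D3(BJ)/def2-SVP in the gas phase. The third brings a reaction energy of 1.7 kcal/mol between the reactant and the product, each at its lowest located minimum, in electronic energy at ωB97M-V/def2-TZVP//B3LYP-D3(BJ)/def2-SVP in the gas phase.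

That leaves the second question, the difference between each barrier and the one at the level of the geometries. For the first single point, with B3LYP-D3(BJ)/def2-SVP as the reference, B3LYP/6-31G(d)//B3LYP-D3(BJ)/def2-SVP gives a barrier, counted from the reactant at its lowest located minimum, that is 2.1 kcal/mol higher, in electronic energy in the gas phase. For the second, with B3LYP-D3(BJ)/def2-SVP as the reference, M06-2X/def2-TZVP//B3LYP-D3(BJ)/def2-SVP gives a barrier, counted from the reactant at its lowest located minimum, that is 3.9 kcal/mol higher, in electronic energy in the gas phase. For the third, with B3LYP-D3(BJ)/def2-SVP as the reference, ωB97M-V/def2-TZVP//B3LYP-D3(BJ)/def2-SVP gives a barrier, counted from the reactant at its lowest located minimum, that is 6.1 kcal/mol higher, in electronic energy in the gas phase.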